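`C/[N:5]=[N+:4](\C)[N-:8]C(=O)C(F)(F)F.COC[C:9]#[CH:1]>>COC[C:9]1=[CH:1][N:5](C)[N:4](C)[N:8]1C(=O)C(F)(F)F`

`C/[N:5]=[N+:4](\C)[N-:8]C(=O)C(F)(F)F.c1ccc([C:9]#[CH:1])nc1>>C[N:5]1[N:4](C)[N:8](C(=O)C(F)(F)F)[C:9](c2ccccn2)=[CH:1]1`

One class holds both reactions shown: taken from left to right as drawn, either one is a 1,3-dipolar cycloaddition of an azimine to an alkyne.

One group separates the two reactions: the group on C9 of the alkyne, methoxymethyl in the methoxymethyl member and 2-pyridyl in the 2-pyridyl member. Each left-hand side holds two molecules. One is the azimine, a chain of three nitrogens. N5 carries a methyl group and a double bond to N4; N4 carries a methyl group and the positive charge; N8 carries the negative charge and the trifluoroacetyl group. The other molecule is a terminal alkyne, with hydrogen on C1 and the varied group on C9. Each right-hand side holds one molecule, a ring of five atoms running N5, N4, N8, C9, C1, with no formal charges on it. In both members two bonds form, N5-C1 and N8-C9, and the drawing shows no bond broken outright. N5-N4 drops to a single bond, and the triple bond C1-C9 is drawn as a double bond on the right-hand side. The varied group stands directly on C9, an atom whose bonds change: an alkyne carbon on the left-hand side, and on the right-hand side a ring carbon bonded to N8 and C1. In the methoxymethyl member a methylene carbon joins C9, and the ether oxygen is bonded to that methylene carbon. In the 2-pyridyl member a carbon of the pyridine ring joins C9, and the ring nitrogen is bonded to that ring carbon.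

At neither level is a structure relaxed again: reactants and products stand as optimised at B3LYP-D3(BJ)/def2-SVP; right-hand side less left-hand side, taken between the separate, relaxed molecules of the two sides: that is either member's reaction energy; gas phase and electronic energy are common to the four reaction energies; lower means more negative or less positive, and a lower member is named only where the two differ by more than 1.0 kcal/mol. The reaction energies at B3LYP-D3(BJ)/def2-SVP are -66.7 kcal/mol (the methoxymethyl member) and -68.4 kcal/mol (the 2-pyridyl member); the difference comes to 1.7 kcal/mol, and the lower value belongs to the 2-pyridyl member. At ωB97M-V/def2-TZVP the reaction energy of the methoxymethyl member is -63.3 kcal/mol and that of the 2-pyridyl member -64.6 kcal/mol; the 2-pyridyl member's reaction energy is the lower of the two, by 1.3 kcal/mol. Run the 2-pyridyl member's reaction forwards and the methoxymethyl member's backwards, on paper: the energy of that exchange is the 2-pyridyl member's reaction energy less the methoxymethyl member's. The shifts from B3LYP-D3(BJ)/def2-SVP to ωB97M-V/def2-TZVP are +3.4 kcal/mol (the methoxymethyl member) and +3.8 kcal/mol (the 2-pyridyl member): the difference goes from -1.7 kcal/mol to -1.3 kcal/mol, a change of 0.4 kcal/mol. In this class, where 570 pairs of 377 reactions are counted, by size, reaction energies shift by 1.6 kcal/mol in the median and differences change by 1.1 kcal/mol; eight in ten differences change by no more than 2.0 kcal/mol; ranking is possible at B3LYP-D3(BJ)/def2-SVP for 447 pairs: at ωB97M-V/def2-TZVP the ranking comes out the same in 417, opposite in 1, too close to call in 29; this pair is part of that count. In the case of one more pair from this class, no correction is applied: the difference at B3LYP-D3(BJ)/def2-SVP is taken over at ωB97M-V/def2-TZVP, and eight times out of ten that misses by 2.0 kcal/mol or less; of the 447 ranked pairs the ranking survives in 417; the 1.1 kcal/mol of a difference compares with 1.6 kcal/mol for a reaction energy on its own: larger, though not double; what is measured is the change of level, not the error of either level. This pair's own difference changes by 0.4 kcal/mol between the two settings, within the rule's 2.0 kcal/mol; and the 2-pyridyl member keeps the lower reaction energy from B3LYP-D3(BJ)/def2-SVP to ωB97M-V/def2-TZVP.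

How often such an estimate holds was counted on some computed cases of the class; for further cases it may hold less often.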